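Let us put one pair of molecules on the board, `c1coc(/[CH:8]=[CH:3]/[CH:1]=[CH2:12])c1` and `CCC[CH:2]=[O:9]`, and look at what differs between the eight paths that lead away from it. The carbonyl group C2-O9 needs a diene, and the furan molecule offers two. In the labels above, the open chain C8, C3, C1, C12 is one. Drawn again as `C=C/C=C/[c:5]1o[cH:10][cH:7][cH:13]1`, the same molecule shows the other, C5, C13, C7, C10, which runs around the ring.

Take the chain, in `c1coc(/[CH:8]=[CH:3]/[CH:1]=[CH2:12])c1.CCC[CH:2]=[O:9]>>CCC[C@H:2]1[CH2:12][CH:1]=[CH:3][C@@H:8](c2ccco2)[O:9]1`: this is path 1, endo, where C12-C2 and C8-O9 form. In the same step C1-C3 rises to a double bond, C12-C1 and C3-C8 drop to single bonds, and C2-O9 drops to a single bond. Path 2 forms the same two bonds, exo. The carbonyl group can also meet the chain with its ends swapped, as in `c1coc(/[CH:8]=[CH:3]/[CH:1]=[CH2:12])c1.CCC[CH:2]=[O:9]>>CCC[C@@H:2]1[C@@H:8](c2ccco2)[CH:3]=[CH:1][CH2:12][O:9]1`: this is path 4, exo, where C8-C2 and C12-O9 form, and path 3 is its endo twin.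

On the ring the count repeats. In `C=C/C=C/[c:5]1o[cH:10][cH:7][cH:13]1.CCC[CH:2]=[O:9]>>C=C/C=C/[C@:5]12O[C@H:10]([CH:7]=[CH:13]1)[C@H:2](CCC)[O:9]2`, path 7, endo, C10-C2 and C5-O9 form, and path 8 is the exo form of that pairing. In `C=C/C=C/[c:5]1o[cH:10][cH:7][cH:13]1.CCC[CH:2]=[O:9]>>C=C/C=C/[C@:5]12O[C@H:10]([CH:7]=[CH:13]1)[O:9][C@H:2]2CCC`, path 6, exo, C5-C2 and C10-O9 form, and path 5 is the endo form. In all eight the reacting atoms make a ring of six atoms at the transition state.

Before we walk up to those transition states, one note for the board: bond orders are Wiberg bond orders in the IAO basis and charges are IAO charges, at B3LYP-D3(BJ)/def2-SVP. Three questions stand open. How far has each new bond come at its transition state? How high does each barrier stand? And what goes along with the barrier?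

The transition state is central in all eight paths. We start with the chain, on the endo path: C12-C2 has made 56% of its change in bond order at the transition state of path 1, and C8-O9 has made 27% of its change in bond order. At the transition state of path 1, C8-O9 is less advanced than C12-C2. In the exo form of that pairing, C12-C2 has made 55% of its change in bond order at the transition state of path 2, and C8-O9 has made 26% of its change in bond order. C12-C2 is further along than C8-O9 at the transition state of path 2. With the ends swapped, C8-C2 has made 45% of its change in bond order at the transition state of path 3, and C12-O9 has made 45% of its change in bond order. C12-O9 and C8-C2 are about equally far along at the transition state of path 3. In the exo form of the swapped pairing, C8-C2 has made 41% of its change in bond order at the transition state of path 4, and C12-O9 has made 47% of its change in bond order.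

Over to the ring, C10-C2 has made 73% of its change in bond order at the transition state of path 7, and C5-O9 has made 38% of its change in bond order. At the transition state of path 7, C10-C2 is further along than C5-O9. In the exo form of that pairing, C10-C2 has made 73% of its change in bond order at the transition state of path 8, and C5-O9 has made 38% of its change in bond order. C10-C2 is further along than C5-O9 at the transition state of path 8. For the remaining pairing on the ring, the endo form has this: C5-C2 has made 59% of its change in bond order at the transition state of path 5, and C10-O9 has made 50% of its change in bond order. In its exo form, C5-C2 has made 57% of its change in bond order at the transition state of path 6, and C10-O9 has made 51% of its change in bond order.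

Now the heights: unless the sentence names something else, read every energy as electronic energy at ωB97M-V/def2-TZVP on geometries from B3LYP-D3(BJ)/def2-SVP in the gas phase and every barrier as measured from the separated molecules. We begin with the two chain paths that share their new bonds, and the barrier in electronic energy above the separated molecules at ωB97M-V/def2-TZVP//B3LYP-D3(BJ)/def2-SVP in the gas phase on path 2, 26.5 kcal/mol, and that on path 1, 25.7 kcal/mol, are about the same. Next we set a ring path beside a chain path: the barrier in electronic energy above the separated molecules at ωB97M-V/def2-TZVP//B3LYP-D3(BJ)/def2-SVP in the gas phase on path 6, 28.0 kcal/mol, and that on path 3, 27.1 kcal/mol, are about the same. A second such couple is path 4 and path 7, where the barrier in electronic energy above the separated molecules at ωB97M-V/def2-TZVP//B3LYP-D3(BJ)/def2-SVP in the gas phase on path 4, 28.5 kcal/mol, is higher than that on path 7, 26.4 kcal/mol. That leaves path 5 and path 8, and the barrier in electronic energy above the separated molecules at ωB97M-V/def2-TZVP//B3LYP-D3(BJ)/def2-SVP in the gas phase on path 5, 27.6 kcal/mol, is higher than that on path 8, 26.5 kcal/mol. Across the eight paths the calculation spans a range of 2.8 kcal/mol between the lowest and the highest value of the barrier in electronic energy above the separated molecules at ωB97M-V/def2-TZVP//B3LYP-D3(BJ)/def2-SVP in the gas phase in the series.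

Now we put one path from each diene side by side: the barrier in electronic energy above the separated molecules at ωB97M-V/def2-TZVP//B3LYP-D3(BJ)/def2-SVP in the gas phase of path 1 and that of path 7 lie 0.7 kcal/mol apart, which counts as about the same. Path 1 and path 7 lie too close to name a winner.

Let us look at the atoms of the carbonyl group at the transition states. C2 takes part in a new bond on every path. In rising order of the charge on C2 at the transition state: path 6, 0.12 e, and path 5, 0.13 e, and path 7, 0.13 e, and path 8, 0.13 e, about the same; path 1, 0.17 e, and path 2, 0.17 e, and path 3, 0.17 e, and path 4, 0.17 e, about the same. O9 takes part in a new bond on every path as well, and the calculation has a charge of -0.50 e on O9 at the transition state of path 1, a charge of -0.50 e on O9 at the transition state of path 2 and a charge of -0.43 e on O9 at the transition state of path 3. On that atom we also find a charge of -0.41 e on O9 at the transition state of path 4, a charge of -0.46 e on O9 at the transition state of path 5 and a charge of -0.46 e on O9 at the transition state of path 6. The remaining two are a charge of -0.52 e on O9 at the transition state of path 7 and a charge of -0.53 e on O9 at the transition state of path 8.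

Does the charge on O9 at the transition state go along with the barrier here?

Among the eight paths, in every pair that differs in both, the lower barrier in electronic energy above the separated molecules at ωB97M-V/def2-TZVP//B3LYP-D3(BJ)/def2-SVP in the gas phase goes with the more negative charge on O9 at the transition state; in one further pair the barrier differs though that charge does not.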